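`N[C:1](N)=[CH2:5].C[N:3](C)[CH3:6]`

C1 carries two amino groups and is joined by a double bond to the methylene end C5. N3 is the nitrogen of trimethylamine, and C6 is one of its three methyl groups. The reaction as drawn is `N[C:1](N)=[CH2:5].C[N:3](C)[CH3:6]>>C[N:3](C)[C:1](N)(N)[CH2:5][CH3:6]`. Two bonds form, C6-C5 and N3-C1; C6-N3 breaks, and C1-C5 drops to a single bond. The reacting atoms C1, C5, C6 and N3 form a ring of four atoms at the transition state.

From these structures the forecaster reasoned that the amino groups on C1 would make C5 the attacking end. C5 would then push onto C6 and displace N3 in a substitution-like motion. The forecaster expected a costly transfer, since C5 would have to reach C6 from the same side as the departing N3. It reasoned that nothing would protonate the departing amine, and it thought the amino groups on C1 would soften the cost only in part. C6-C5 should change first, with C6-N3 stretching under the attack of C5. Only a largely detached N3 would then swing in to bond C1, and C1 should bear a cation in the meantime. The transition state was thought to lie near the middle of the transfer, with C6 shared between C5 and N3. The forecaster concluded that this late closure of N3-C1 would give the path two stages.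

For everything that comes from the calculation, the level is B3LYP-D3(BJ)/def2-SVP in the gas phase and the energies are given in electronic energy, unless something else is named; a barrier is counted from the complex of the two partners. The bond orders are of Wiberg's kind, in the IAO basis. The three bonds to follow are C6-C5, N3-C1 and C6-N3: at 3% of the stretch of the path in which the bonds change the electronic energy at B3LYP-D3(BJ)/def2-SVP in the gas phase is 36.3 kcal/mol above the complex of the two partners, with C6-C5 at 2.80 Å (bond order 0.01), N3-C1 at 2.11 Å (0.15), C6-N3 at 1.46 Å (1.00).

Where does the transition state lie? The transition state comes at 63% of the stretch of the path in which the bonds change. On the position of this saddle point, the blind forecast that the transition state would be central does not hold: judged by how far the bond changes have come at the transition state, 61% on average (under 40% early, over 60% late), the transition state is late; the per cent of the stretch says where it lies on the way, which is another measure. For the climb to it the calculation finds a 94.8 kcal/mol barrier in electronic energy above the complex of the two partners at ωB97M-V/def2-TZVP//B3LYP-D3(BJ)/def2-SVP in the gas phase. Beside it stands a 95.1 kcal/mol barrier in electronic energy above the complex of the two partners at B3LYP-D3(BJ)/def2-SVP in the gas phase. The blind forecast of 50.0 kcal/mol for the barrier in electronic energy above the complex of the two partners at B3LYP-D3(BJ)/def2-SVP in the gas phase came out 45.1 kcal/mol too low.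

How do the bonds stand against each other at the saddle point? N3-C1 is further along than C6-C5 at the transition state, and N3-C1 is further along than C6-N3 at the transition state.

Do the bonds change together or one after the other? Along the path N3-C1 changes before C6-N3. In terms of the stretch, N3-C1 is half changed at 28% of the stretch of the path in which the bonds change, C6-N3 is half changed at 61% of that stretch, and C6-C5 is half changed at 66% of that stretch. The forecast that N3 would be largely detached from C6 before bonding to C1 does not hold. Turning to the sequence of C6-C5 and N3-C1, the blind forecast that C6-C5 would change before N3-C1 along the path does not hold: along the path C6-C5 lags behind N3-C1. The forecast that the path would run in two stages does not hold: the path has a single stage.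

The bond to look at now is C6-N3: at 99% of the stretch of the path in which the bonds change the electronic energy at B3LYP-D3(BJ)/def2-SVP in the gas phase is 63.1 kcal/mol above the complex of the two partners, with C6-C5 at 2.10 Å (bond order 0.93), N3-C1 at 1.47 Å (0.93), C6-N3 at 2.33 Å (0.04). The point at 99% of that stretch is not the path's end: its energy stands 73.3 kcal/mol above the minimum at the product end of the path. The calculation gives a reaction energy in electronic energy between the minima at the two ends of the path at B3LYP-D3(BJ)/def2-SVP in the gas phase that comes to -10.2 kcal/mol.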